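`CC(C)/[CH:2]=[S+:5]/[O-:7].C[C:6](c1ncco1)=[CH2:3]>>CC(C)[C@H:2]1[S:5][O:7][CH2:3][C@:6]1(C)c1ncco1`

`CC(C)/[CH:2]=[S+:5]/[O-:7].C[C:6](C1CC1)=[CH2:3]>>CC(C)[C@@H:2]1[S:5][O:7][CH2:3][C@@:6]1(C)C1CC1`

The pair shown is made of two reactions of a single class: from left to right as drawn, a 1,3-dipolar cycloaddition of a sulfine (a thiocarbonyl oxide) to an alkene each time.

One group is swapped, and it is on C6: the oxazol-2-yl member has an oxazol-2-yl group there, a five-membered ring holding one oxygen and one nitrogen, while the cyclopropyl member has a cyclopropyl group, a three-membered ring of carbons. Left-hand side, for both members: two separate molecules. One is the sulfine, with an isopropyl group on C2, a formal positive charge on S5 and a formal negative charge on O7. The other is the alkene, where C3 is a methylene end and C6 carries a methyl group plus the swapped group. Right-hand side, for both: one molecule, built on a five-membered ring that runs C2, S5, O7, C3, C6 and back to C2, with the formal charges gone. New on the right are two bonds, C2-C6 and O7-C3. C2-S5 drops to a single bond. C6-C3 drops to a single bond. Position of the swapped group: bonded directly to C6 on both sides, which puts it on an atom whose bonds change. On the left C6 is an alkene carbon; on the right it is a ring carbon and one end of the new bond C2-C6.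

Reaction energies are ranked with their signs, the more negative being the lower, and not ranked at 1.0 kcal/mol or less apart; the structures of reactants and products were optimised once, at B3LYP-D3(BJ)/def2-SVP, and both levels use them; neither the kind of energy nor the medium changes: each number is an electronic reaction energy in the gas phase; either member's reaction energy is a difference between the separate, relaxed molecules of the two sides: right-hand side less left-hand side.

The oxazol-2-yl member's reaction energy at B3LYP-D3(BJ)/def2-SVP amounts to -38.9 kcal/mol, the cyclopropyl member's to -40.1 kcal/mol: the cyclopropyl member is lower in reaction energy by 1.2 kcal/mol.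

Taken at B3LYP-D3(BJ)/def2-TZVP, the reaction energy is -20.1 kcal/mol in the oxazol-2-yl member's case and -21.4 kcal/mol in the cyclopropyl member's: a difference of 1.3 kcal/mol, and the cyclopropyl member lies lower.

Subtracting the oxazol-2-yl member's reaction energy from the cyclopropyl member's gives the energy of a formal exchange: the cyclopropyl member's reaction forwards, the oxazol-2-yl member's backwards.

The oxazol-2-yl member's reaction energy shifts by +18.8 kcal/mol between B3LYP-D3(BJ)/def2-SVP and B3LYP-D3(BJ)/def2-TZVP; the cyclopropyl member's shifts by +18.7 kcal/mol; that takes the difference from -1.2 kcal/mol to -1.3 kcal/mol: a change of 0.1 kcal/mol.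

The count for this class covers 480 pairs built from 376 reactions: 0.6 kcal/mol is the median size of a difference's change, 18.3 kcal/mol that of a reaction energy's shift; in eight pairs out of ten the change is 1.5 kcal/mol or less; for the 374 pairs that can be ranked at B3LYP-D3(BJ)/def2-SVP, the ranking at B3LYP-D3(BJ)/def2-TZVP is the same in 329, reversed in 2 and too close to call in 43; this pair is part of that count.

If a further pair from the class is to be judged, the difference at B3LYP-D3(BJ)/def2-SVP serves as the estimate at B3LYP-D3(BJ)/def2-TZVP, to within 1.5 kcal/mol eight times out of ten; in 329 of the 374 ranked pairs the lower member stays the same; one reaction energy alone shifts by 18.3 kcal/mol in the median, at least double the 0.6 kcal/mol of a difference; whether either level is right in itself, these counts do not say.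

This pair's own difference changes by 0.1 kcal/mol between the two settings, within the rule's 1.5 kcal/mol; and the cyclopropyl member keeps the lower reaction energy from B3LYP-D3(BJ)/def2-SVP to B3LYP-D3(BJ)/def2-TZVP.

How often such an estimate holds was counted on some computed cases of the class; for further cases it may hold less often.

On the same geometries the more reliable ωB97M-V/def2-TZVP gives reaction energies of -31.6 kcal/mol for the oxazol-2-yl member and -32.1 kcal/mol for the cyclopropyl member.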